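The bonds that have to be made and broken are read from the labelled reaction `O[C@H:5]1[C@H:3]2[C@H]3C[C@@H:6]1[N:1]32>>O/[CH:5]=[CH:3]/[C@H]1C[CH:6]=[N:1]1`. What changes in this step is this: a carbon-carbon bond breaks, a carbon-nitrogen bond breaks, a carbon-carbon single bond becomes a double bond and a carbon-nitrogen single bond becomes a double bond; the class of this step holds steps that start from one molecule, taken from two public data sets and computed anew, that share one pattern of such changes with it. The sorting looks at the changing bonds and at which of them share an atom, at nothing beyond in the molecule; the members hold up to 9 non-hydrogen atoms. The reactant is a saturated tricyclic amine with seven non-hydrogen atoms: five carbons, one nitrogen and one oxygen. N1 is a tertiary amine nitrogen, bonded to C3, to C6 and to an unlabelled methine carbon. This methine carbon is also bonded to C3, and N1, C3 and the methine carbon make up a three-membered aziridine ring. A methylene group joins the methine carbon to C6, giving a four-membered azetidine ring of N1, C6, the methylene carbon and the methine carbon. C5 bears the hydroxyl group and one hydrogen, and C3 and C6 bear one hydrogen each. C5, C3, N1 and C6 make up another four-membered ring. The two bonds that break, C5-C6 and C3-N1, share no atom and are opposite sides of this ring; C5-C3 and C6-N1 are its other two sides. What is new in the product is an enol and a cyclic imine. C5 now carries its hydroxyl group on the double bond C5-C3, drawn trans, and the double bond C6-N1 stands in a four-membered ring. The two barriers are taken from the minimum at the reactant end of the path; one level serves throughout, B3LYP-D3(BJ)/def2-SVP, for geometries and harmonic frequencies too; free energies are for an ideal gas at 1 atm, 298.15 K; in this class one molecule passes through the saddle point. A free energy of activation holds more than the electronic barrier: the changes in zero-point energy and thermal enthalpy, and the entropy change times minus the temperature. This step's barrier: 44.7 kcal/mol in electronic energy, 42.5 kcal/mol in free energy; the correction is -2.2 kcal/mol. One molecule keeps its translation and nearly all its rotation: the entropy term alone comes to -0.2 kcal/mol. In the 77 steps counted for this class the median correction is -3.5 kcal/mol, four in five from -4.7 kcal/mol to -2.2 kcal/mol; this step's correction lies at the upper end of that range. For a further step of the class: its electronic barrier less 3.5 kcal/mol, margin 1.3 kcal/mol: enough in at least four of five counted steps. The rule's answer for this step is 41.2 kcal/mol, the calculated barrier 42.5 kcal/mol; they part by 1.3 kcal/mol: inside the margin.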